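Which bonds have to be made and broken in `[cH:9]1[cH:10][cH:4][n:11][n:2][cH:1]1.CO/[CH:7]=[CH:5]/C>>CO[C@H:7]1[C@H:1]2[CH:9]=[CH:10][C@H:4]([N:11]=[N:2]2)[C@@H:5]1C`, and what does each reacting atom carry? As drawn, from left to right, this step is a Diels-Alder reaction of an azine with an alkene. Two bonds have to be made, C4-C5 and C1-C7, and no bond is drawn as broken outright. The azine is pyridazine, a six-membered ring with its two nitrogens, N2 and N11, adjacent. The alkene is methoxypropene, drawn as the E isomer, with C5 and C7 as its double-bonded carbons. C7 carries the methoxy group and one hydrogen; C5 carries the methyl group and one hydrogen. C1 and C4, the ring carbons that take up the alkene, each carry one hydrogen and are bonded to a nitrogen, C1 to N2 and C4 to N11. On the product side, C5-C7 drops to a single bond, while N11-N2 and C9-C10 each rise to a double bond. C4-N11, N2-C1, C10-C4 and C9-C1 drop to single bonds. The product is one bicyclic molecule in which C1 and C4 are joined by three bridges of two atoms each: C9-C10, N2-N11 and C5-C7, the last bearing the methoxy and methyl groups. C1, C4, C5 and C7 are drawn as stereocentres. All energies are electronic energies in the gas phase; by reaction energy is meant the difference between the separate, relaxed molecules of the two sides; one set of geometries, optimised at B3LYP-D3(BJ)/def2-SVP, serves both levels. This step's reaction energy reads -6.0 kcal/mol at M06-2X/def2-TZVP and -9.5 kcal/mol at ωB97M-V/def2-TZVP: a shift of -3.5 kcal/mol. Within the class, over 586 counted steps, shifts run from -3.7 kcal/mol to -2.6 kcal/mol in eight cases of ten, with a median of -3.1 kcal/mol; this step, one of those counted, lies inside that span. For a further step of this class, its reaction energy at M06-2X/def2-TZVP less 3.1 kcal/mol stands for the one at ωB97M-V/def2-TZVP, allowing 0.6 kcal/mol, as far as that span reaches from the median; the margin tells how well the one level can stand in for the other in this class, not how accurate either is. Applied to this step, the rule turns -6.0 kcal/mol into -9.1 kcal/mol (less 3.1 kcal/mol), where ωB97M-V/def2-TZVP gives -9.5 kcal/mol, 0.4 kcal/mol away, inside the margin.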